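`C[C:5](=O)[O:7]/[C:4](C)=[N:3]/c1ccco1>>C[C:5](=O)[N:3](c1ccco1)[C:4](C)=[O:7]`

`COC/[N:3]=[C:4](\C)[O:7][C:5](C)=O>>COC[N:3]([C:4](C)=[O:7])[C:5](C)=O`

Taken from left to right as drawn, the one reaction is a Mumm rearrangement and so is the other.

The 2-furyl member and the methoxymethyl member share one framework on the left-hand side: an acetyl group sits on O7, O7 sits on C4, and C4 carries a methyl group and a double bond to N3. On the right-hand side of each reaction stands a nitrogen with two acetyl groups, one having C4 as its carbonyl carbon and the other C5. The right-hand side has a bond that the left-hand side lacks: N3-C5 forms. O7-C5 breaks. C4-O7 rises to a double bond, and C4-N3 drops to a single bond. The one group that differs is the third substituent on N3. In the 2-furyl member it is a five-membered ring of four carbons and one oxygen, joined to N3 through the ring carbon next to the ring oxygen. In the methoxymethyl member it is an open chain: N3 carries a methylene carbon, and that carbon carries the oxygen of a methoxy group. In both members, on the left-hand side and on the right-hand side alike, this group sits directly on N3, an atom whose bonds change. The rest of the group lies further off.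

A reaction energy is, for both members, the difference between the reactant and the product, each at its lowest located minimum, left-hand side subtracted from right-hand side; two reaction energies within 1.0 kcal/mol of each other are too close to call; otherwise the more negative one is named as the lower; reactants and products keep their gas-phase structures, and the solvent model is applied to these in a single-point calculation; the four reaction energies are electronic energies, computed at B3LYP-D3(BJ)/def2-SVP.

The 2-furyl member's reaction energy in the gas phase amounts to -11.9 kcal/mol, the methoxymethyl member's to -20.4 kcal/mol; the two differ by 8.5 kcal/mol, with the methoxymethyl member the lower.

In a conductor-like polarizable continuum model of toluene the 2-furyl member shows a reaction energy of -12.5 kcal/mol, the methoxymethyl member one of -20.5 kcal/mol; the difference comes to 8.0 kcal/mol, and the lower value belongs to the methoxymethyl member.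

The methoxymethyl member's reaction energy less the 2-furyl member's equals the energy of an exchange on paper, in which the methoxymethyl member's reaction runs forwards and the 2-furyl member's backwards.

The shifts from the gas phase to the conductor-like model of toluene are -0.6 kcal/mol (the 2-furyl member) and -0.1 kcal/mol (the methoxymethyl member); the difference was -8.5 kcal/mol and becomes -8.0 kcal/mol: a change of 0.5 kcal/mol.

For this class the count runs over 136 pairs, which draw on 109 reactions: by size, reaction energies shift by 0.5 kcal/mol in the median and differences change by 0.3 kcal/mol; eight in ten differences change by no more than 0.6 kcal/mol; a lower member is named in the gas phase in 96 pairs; in the conductor-like model of toluene that member stays lower in 93, gives way in none, and the call is too close in 3; this pair was itself counted.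

If the pair is a new one of this class, no correction is applied: the difference in the gas phase is taken over in the conductor-like model of toluene, and eight times out of ten that misses by 0.6 kcal/mol or less; the lower member stays the lower in 93 of 96 pairs that can be ranked; single reaction energies are shifted more, but less than twice as much: 0.5 kcal/mol against 0.3 kcal/mol in the median; whether the continuum model is right in itself, these counts do not say.

This pair's own difference changes by 0.5 kcal/mol between the two settings, within the rule's 0.6 kcal/mol; and the methoxymethyl member keeps the lower reaction energy from the gas phase to the conductor-like model of toluene.

How often such an estimate holds was counted on some computed cases of the class; for further cases it may hold less often.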